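The forecaster could see the two drawn structures, the list of bonds that change and the setting of the calculation; it could see no length, no bond order and no energy. The reactant is `N#[C:6][NH:9][CH:1]=[CH2:3]`, the product `[H]/[N:9]=[CH:1]/[CH2:3][C:6]#N`. In the reactant the cyano carbon C6 is bonded to N9, which also carries a hydrogen and the vinyl group made of C1 and C3. In the product C6 is bonded to C3, now a methylene carbon, and N9 is doubly bonded to C1. Between the two pictures C3-C6 forms and N9-C6 breaks. N9-C1 rises to a double bond, and C1-C3 drops to a single bond. At the transition state the reacting atoms form a ring of four atoms.

The forecaster reasoned that the lone pair on nitrogen would feed into the carbon-carbon double bond and make C3 nucleophilic. It thought that C6 would be electrophilic and could take up electron density from C3 while letting go of N9. The forecaster pictured a bridged arrangement in which C6 would be bonded to both termini and stand roughly equally distant from them. Both changing bonds were expected to be long, and the breaking bond was expected to be somewhat the shorter of the two, since the forecaster judged a nitrogen-carbon bond to be shorter than a carbon-carbon bond at a like degree of completion. Because making and breaking should be nearly balanced and the heat released should be moderate, the forecaster expected a central transition state. The forecaster argued that a shift over so small an unsaturated frame would cost much of the enamine conjugation, so that the barrier should be high.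

The energies are electronic energies at B3LYP-D3/TZVP in the gas phase, each side as the set optimised it: the energies and the saddle point come from the RGD1 data set, which assigned the saddle point to this reaction with a trained classifier and reports no path followed from it at a DFT level. Ours are the bond orders (Wiberg, IAO basis) and the IAO charges, at B3LYP-D3(BJ)/def2-SVP on the set's geometries.

The new bond comes up as the opening question on geometry, and the optimised saddle point has C3-C6 measuring 1.87 Å at the transition state. On this carbon-carbon distance, the forecast of 2.15 Å for C3-C6 is 0.28 Å longer than the calculated value. The bond between the cyano carbon and nitrogen appears as N9-C6 measuring 1.49 Å. The forecast of 1.95 Å for N9-C6 is 0.46 Å longer than the calculated value. The distances from C6 to the two termini are thus more unequal than the forecaster pictured. The bond orders tell how much each bond has changed: C3-C6 has made 53% of its change in bond order, and N9-C6 has made 21% of its change in bond order. Making and breaking are less balanced than the forecaster expected, with making ahead. Over the pair, the two forming and breaking bonds have made 37% of their change in bond order on average. As to the position of the saddle point, the blind forecast that the transition state would be central does not hold: the saddle point is early. The energies remain. The two sides of the reaction are separated by a -6.4 kcal/mol reaction energy. For the back reaction the calculation finds a reverse barrier above the product that comes to 70.0 kcal/mol. In the forward direction the computed climb is a 63.6 kcal/mol barrier above the reactant. For this quantity, the blind forecast of 40.0 kcal/mol for the barrier lies 23.6 kcal/mol under the calculated value.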